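Student: What does it take to get from the left side to the right side of `C[C:7](=O)[C@H:8](C)[C:1](O)=[CH2:4]>>C[C:7](=O)[CH2:4]/[C:1](O)=[CH:8]\C`, and what does the transition state look like?

Tutor: Seeing these structures, the forecaster thought of an acetyl group walking along an enol backbone. Let us read the drawing with that thought in mind. In the reactant, the carbonyl carbon C7 is bonded to C8, which carries a methyl group. C1 carries the hydroxyl group and a double bond to C4. In the product, C7 is bonded to C4, and the double bond lies between C1 and C8. So C8-C7 breaks, C7-C4 forms, C1-C4 drops to a single bond and C8-C1 rises to a double bond.

The forecaster pictured C7 bridging C8 and C4 in a ring of four atoms, with C1 as the fourth member. It reasoned that a carbon group shifting across an allylic frame would have no low-lying pericyclic path. It expected an acyl group to pay less than a bare alkyl group would, since its carbonyl could accept electron density from the enol. It also reasoned that the hydroxyl group on C1 would feed electron density into C4, and that the methyl group on C8 would help the leaving end. The forecaster concluded that the barrier should stand somewhat below those of bare alkyl shifts. It expected the two enols to lie close in energy, mistakenly taking them to share one skeleton, though the reactant's carbon chain is branched and the product's is straight. It reasoned that such a shift should pass through a nearly symmetric transition state at the centre of the path. Both partial bonds should then be stretched and similar, with C7-C4 marginally the longer of the two.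

Now to the calculation, and let us begin with the bond that breaks. The reactant has C8-C7 at 1.55 Å at the reactant end of the path, and the optimised saddle point has C8-C7 at 2.07 Å at the transition state. The forecast of 2.08 Å for C8-C7 is 0.01 Å longer than the calculated value and counts as a hit. Turn next to the new bond, which the product shows as C7-C4 at 1.53 Å at the product end of the path, and the saddle point shows as C7-C4 at 2.04 Å at the transition state. The forecast of 2.15 Å for C7-C4 is 0.11 Å longer than the calculated value and counts as a hit. Set side by side, C7-C4 at the transition state, 2.04 Å, and C8-C7, 2.07 Å, are about the same.

Energies come next. Unless something else is named, an energy here is an electronic energy at ωB97M-V/def2-TZVP on geometries from B3LYP-D3(BJ)/def2-SVP in the gas phase, and a barrier is counted from the minimum at the reactant end of the path. The step carries a reaction energy in electronic energy between the minima at the two ends of the path at ωB97M-V/def2-TZVP//B3LYP-D3(BJ)/def2-SVP in the gas phase that comes to 2.6 kcal/mol. For the climb itself, the calculation gives a barrier of 59.2 kcal/mol in electronic energy above the minimum at the reactant end of the path at ωB97M-V/def2-TZVP//B3LYP-D3(BJ)/def2-SVP in the gas phase. The blind forecast of 38.0 kcal/mol for the barrier in electronic energy above the minimum at the reactant end of the path at ωB97M-V/def2-TZVP//B3LYP-D3(BJ)/def2-SVP in the gas phase lies 21.2 kcal/mol under the calculated value.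

Now we can look inside the transition state. Charges are IAO charges and bond orders are Wiberg bond orders in the IAO basis, at B3LYP-D3(BJ)/def2-SVP. The two bonds at the heart of the shift show a bond order of 0.44 for C7-C4 at the transition state and a bond order of 0.42 for C8-C7. Along the backbone we find a bond order of 1.24 for C8-C1 and a bond order of 1.25 for C1-C4.

The charges are worth a patient look, one carbon at a time. The migrating carbon has 0.39 e on C7 at the reactant end of the path and 0.38 e on C7 at the transition state. The carbon it leaves has -0.15 e on C8 at the reactant end of the path and -0.24 e on C8 at the transition state. The carbon it joins has -0.40 e on C4 at the reactant end of the path and -0.44 e on C4 at the transition state.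

Finally, your question about the look of the transition state. The path has a single stage. C7-C4 stands at 45% of its change in bond order at the transition state, and C8-C7 stands at 57% of its change in bond order. The two forming and breaking bonds have made 51% of their change in bond order on average. The step also has a synchronicity of 0.89 at the transition state. The blind forecast that the transition state would be central holds: this is a central transition state.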